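`CCC[N+:2](=[CH2:8])[B-:3](F)(F)[CH2:5]/[CH:1]=[CH:7]/C>>CCC[N:2]([CH2:8][C@@H:7](C)[CH:1]=[CH2:5])[B:3](F)F`

`CC(C)[N+:2](=[CH2:8])[B-:3](F)(F)[CH2:5]/[CH:1]=[CH:7]/C>>CC(C)[N:2]([CH2:8][C@H:7](C)[CH:1]=[CH2:5])[B:3](F)F`

The two reactions drawn here belong to one class: read from left to right, each is a transfer of the allyl group from boron to the imine carbon within the adduct of an allylborane with an imine, over a ring of six, giving an aminoborane.

The single change between the two structures is the group on N2: the propyl member has a straight propyl chain there, joined through its terminal carbon, and the isopropyl member has an isopropyl group, joined through its central carbon. Everything else in the two reactants is the same. N2 bears a formal positive charge and is double-bonded to the methylene carbon C8. It is also bonded to B3, which bears a formal negative charge and two fluorine atoms. B3 holds a butenyl chain through C5, with a trans double bond between C1 and C7 and a methyl group on C7. In each member, C7-C8 forms and C5-B3 breaks in the same step. C1-C5 rises to a double bond, while C7-C1 and N2-C8 each drop to a single bond. The reacting atoms C7, C8, N2, B3, C5 and C1 form a ring of six. The changed group sits directly on N2, one of these atoms, and N2 is next to C8. Each product is neutral: N2 bears B3 with its two fluorine atoms, the propyl or isopropyl group, and C8. C8 is bonded to C7, a stereocentre carrying the methyl group and a terminal vinyl group, C1 and C5.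

Each structure is the one optimised at B3LYP-D3(BJ)/def2-SVP, whatever the level of its energy; a gap is called only where it is larger than 1.0 kcal/mol; either member's barrier starts from the reactant at its lowest located minimum; the barriers are given in electronic energy, in the gas phase. Each member's transition state is a boat; the chair paths are not compared here.

At B3LYP/def2-SVP, the propyl member has a barrier of 14.1 kcal/mol and the isopropyl member one of 16.8 kcal/mol: the propyl member has the lower barrier, by 2.7 kcal/mol.

At B3LYP-D3(BJ)/def2-SVP the barrier is 11.6 kcal/mol for the propyl member and 14.1 kcal/mol for the isopropyl member: the two lie 2.5 kcal/mol apart, and the propyl member has the lower barrier.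

From B3LYP/def2-SVP to B3LYP-D3(BJ)/def2-SVP the propyl member's barrier moves by -2.5 kcal/mol and the isopropyl member's by -2.7 kcal/mol; the gap between the two, counted as the isopropyl member's barrier less the propyl member's, changes from +2.7 kcal/mol to +2.5 kcal/mol, by 0.2 kcal/mol.

For the 182 pairs counted in this class, which 134 reactions make up, 1.4 kcal/mol is the median size of a barrier's move and 0.4 kcal/mol that of a gap's; eight of ten gaps move by 1.5 kcal/mol or less; of the 113 pairs whose gap is called at B3LYP/def2-SVP, the order at B3LYP-D3(BJ)/def2-SVP is the same in 99, the reverse in none and too close to call in 14; this pair is one of those counted.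

As for a further pair of this class, the gap at B3LYP-D3(BJ)/def2-SVP is usually found within 1.5 kcal/mol of the gap at B3LYP/def2-SVP; a barrier by itself moves by 1.4 kcal/mol in the median, at least twice as far as a gap (0.4 kcal/mol); how true either level is lies outside these numbers.

Here the gap moves by 0.2 kcal/mol, which is within the allowance of 1.5 kcal/mol; the pair's order holds: the propyl member has the lower barrier at B3LYP/def2-SVP and at B3LYP-D3(BJ)/def2-SVP.

How often such an estimate holds was counted on some computed cases of the class; for further cases it may hold less often.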